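Bonds to make and break in `O=c1c2[C@H](CC[C@@H]([OH:6])c2[nH]c(C)c1OC)CCCCCCCC.CN(c1cc[n+:2](cc1)[C:9](=O)C)C.C(C([O-:1])=O)(C)C>>C1C[C@H](c2c(c(c(OC)c([nH]2)C)=O)[C@H]1CCCCCCCC)[O:6][C:9](C)=O.C([OH:1])(C(C)C)=O.N(c1cc[n:2]cc1)(C)C`: O6-C9 forms, H6-O1 forms, C9-N2 breaks, O6-H6 breaks. The change drawn is an acyl transfer from an acyl pyridinium ion to an alcohol, with a carboxylate taking the proton.

Note to self: read the partners off the drawing before touching anything else. O6 is the hydroxyl oxygen of the substrate and H6 is its hydrogen. The carbon bearing O6 is a ring carbon with one hydrogen on it, in a six-membered carbocycle that has an octyl chain on another ring carbon. That carbocycle is fused to a second six-membered ring, which holds a ring nitrogen, a methyl group, a methoxy group and a ring carbonyl. One neighbour of the carbon bearing O6 is a fusion carbon, and that fusion carbon is bonded to the ring nitrogen.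

C9 is the carbonyl carbon of the acetyl group: it bears a methyl group and a carbonyl oxygen, and its third bond goes to N2. N2 is the ring nitrogen of the pyridinium, formally cationic, and the dimethylamino group stands on the ring carbon opposite N2. O1 is an oxygen of the carboxylate of the isobutyrate, formally anionic, and an isopropyl group stands on the carboxylate carbon. Three separate species are drawn on the left. On the right, the acetyl group is bonded to O6 and the former H6 is bonded to O1.

Open points for the saddle point: how close are O6 and C9 there? Is H6 nearer to O6 or to O1? How much has C9-N2 stretched?

The saddle point shows O6-C9 measuring 2.02 Å and H6-O1 at 1.32 Å and C9-N2 at 1.51 Å and O6-H6 at 1.11 Å at the saddle. For comparison, the reactant has C9-N2 measuring 1.46 Å at the reactant end of the path and an O6-H6 distance of 0.99 Å at the reactant end. On the other side, the product has an O6-C9 distance of 1.35 Å at the path's end and an H6-O1 distance of 0.98 Å at the product end.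

Distances alone are only part of this, so bond orders next. Bond orders are of Wiberg's kind, taken from GFN2-xTB. Which of the two new bonds has the greater bond order at the transition state? The computed structure has O6-C9 with a bond order of 0.27 at the transition state and H6-O1 with a bond order of 0.30. And what about C9-N2 and O6-H6, the two that break? That pair comes out as C9-N2 with a bond order of 0.87 and O6-H6 with a bond order of 0.53.

Now the energies. The neural network potential OrbMol v2 provided both geometries and energies. The potential aims to copy ωB97M-V/def2-TZVPD. A small network trained on similar steps at the potential's target DFT level corrected each electronic energy. The scale is gas-phase electronic energy, from the starting minimum; at the start of the path the molecules lie together as one complex. How high is the barrier? For this step the calculation yields a 5.9 kcal/mol barrier. And where does the step end? The step comes with a reaction energy of -20.9 kcal/mol between the path's two minima, where the products stay together as one complex. One conformer and arrangement of the partners was followed, and a lower one may exist. Zero-point energy is not part of the electronic energies, while a hydrogen moves in this step. A hydrogen bond that is not drawn joins a hydrogen on nitrogen that stays on its atom to a carbonyl oxygen (one bond from C9) at the saddle point and at the end. At the end of this path the pyridine has left the carbon; a shallow tetrahedral adduct on the way is not ruled out at the reference level.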